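`O=c1o[cH:6][cH:4][cH:1][c:7]1C(F)(F)F.FC(F)(F)[C:5]#[CH:8]>>O=C1O[C@@H:6]2[CH:4]=[CH:1][C@@:7]1(C(F)(F)F)[C:5](C(F)(F)F)=[CH:8]2`

`O=c1o[cH:6][cH:4][cH:1][c:7]1C(F)(F)F.CS[C:5]#[CH:8]>>CS[C:5]1=[CH:8][C@H:6]2OC(=O)[C@:7]1(C(F)(F)F)[CH:1]=[CH:4]2`

Each of the two reactions drawn here, read from left to right, is a Diels-Alder reaction of a 2-pyrone with an alkyne.

Both reactions start from the same pyrone, `O=c1o[cH:6][cH:4][cH:1][c:7]1C(F)(F)F`. Going round its six-membered ring, we have the carbonyl carbon, the ring oxygen, C6, C4, C1 and C7. C6 is bonded to the ring oxygen, and C7 is bonded to the carbonyl carbon and carries a trifluoromethyl group. The ring ends that react are C6 and C7. The partner in both is a terminal alkyne with a triple bond between C5 and C8, and C8 carries the hydrogen.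

The bond changes are the same in both reactions. C7-C5 forms and C6-C8 forms, and no bond breaks outright. In the pyrone ring, C7-C1 drops to a single bond, C4-C6 drops to a single bond and C1-C4 rises to a double bond. The alkyne's C5-C8 drops to a double bond.

The one group that changes stands on C5. The trifluoromethyl member has a trifluoromethyl group there, and the methylthio member has a methylthio group, attached through sulfur. C5 gains a bond in the reaction, so the changed group sits directly on a reacting atom.

Each product is a bridged lactone. Bridgeheads C6 and C7 are joined by three two-atom bridges: the ester link, the C1-C4 double bond and the C5-C8 double bond. The changed group stays on C5, right beside C7 and its trifluoromethyl group.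

The barriers are given in electronic energy, in the gas phase; two barriers that lie 1.0 kcal/mol or less apart count as too close to call; the geometries come from B3LYP-D3(BJ)/def2-SVP for both levels; either member's barrier starts from the separated molecules.

The trifluoromethyl member's barrier stands at 25.0 kcal/mol and the methylthio member's at 22.9 kcal/mol at M06-2X/def2-TZVP, a gap of 2.1 kcal/mol with the methylthio member as the lower.

For the trifluoromethyl member the barrier at ωB97M-V/def2-TZVP is 24.4 kcal/mol, for the methylthio member it is 23.2 kcal/mol; the methylthio member's is the lower by 1.2 kcal/mol.

Between M06-2X/def2-TZVP and ωB97M-V/def2-TZVP the two barriers move by -0.6 kcal/mol (the trifluoromethyl member) and +0.3 kcal/mol (the methylthio member); taken as the methylthio member's barrier less the trifluoromethyl member's, the gap is -2.1 kcal/mol at M06-2X/def2-TZVP and -1.2 kcal/mol at ωB97M-V/def2-TZVP, a move of 0.9 kcal/mol.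

Among 533 counted pairs that 315 reactions of the class form, the sizes of the moves have these medians: 0.5 kcal/mol for a barrier, 0.3 kcal/mol for a gap; for eight of ten gaps the move is 0.6 kcal/mol or less; where the gap is called at M06-2X/def2-TZVP, in 319 pairs, the order holds at ωB97M-V/def2-TZVP in 273, turns in none and is too close to call in 46; the count takes in this pair too.

When a further pair of the class is taken up, the gap at M06-2X/def2-TZVP stands for the gap at ωB97M-V/def2-TZVP, give or take 0.6 kcal/mol in eight cases of ten; a barrier by itself moves by 0.5 kcal/mol in the median, more than a gap (0.3 kcal/mol) but less than twice as far; these numbers are on the change of level alone, not on how true either level is.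

Worked on this pair: a move of 0.9 kcal/mol, beyond the allowance of 0.6 kcal/mol; and the order stands: the lower barrier is the methylthio member's at M06-2X/def2-TZVP and at ωB97M-V/def2-TZVP.

How often such an estimate holds was counted on some computed cases of the class; for further cases it may hold less often.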